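`C1CC1[N+:1](=[CH2:2])[O-:5].NC(=O)[CH:8]=[CH2:3]>>NC(=O)[C@H:8]1[CH2:2][N:1](C2CC2)[O:5][CH2:3]1`

`CC[N+:1](=[CH2:2])[O-:5].NC(=O)[CH:8]=[CH2:3]>>CC[N:1]1[CH2:2][C@@H:8](C(N)=O)[CH2:3][O:5]1`

The two reactions shown share their class: either one, taken from left to right as drawn, is a 1,3-dipolar cycloaddition of a nitrone to an alkene.

The cyclopropyl member and the ethyl member differ in one group, the one on N1: a cyclopropyl ring in the cyclopropyl member, an ethyl chain in the ethyl member. On the left-hand side of each reaction stand two separate molecules. One is the nitrone, in which N1 carries that group, a double bond to C2 and a single bond to O5, with a formal positive charge on N1 and a formal negative charge on O5. The other, in both members, is an alkene whose double bond joins C8 and C3, with a carbamoyl group on C8. On the right-hand side stands one molecule, a five-membered ring of N1, C2, C8, C3 and O5 that carries no formal charge. Two new bonds close this ring: C2-C8 forms and O5-C3 forms. C2-N1 drops to a single bond, and C8-C3 drops to a single bond. No bond breaks as drawn. On each side the changed group is attached through one of its carbon atoms directly to N1, an atom whose bond to C2 changes; on the right-hand side, N1 is the ring atom between C2 and O5.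

Reaction energies are ranked with their signs, the more negative being the lower, and not ranked at 1.0 kcal/mol or less apart; the four numbers rest on the structures optimised at B3LYP-D3(BJ)/def2-SVP; either member's reaction energy is a difference between the separate, relaxed molecules of the two sides: right-hand side less left-hand side; what is compared throughout is the electronic reaction energy in the gas phase.

Taken at M06-2X/def2-TZVP, the reaction energy is -34.3 kcal/mol in the cyclopropyl member's case and -33.7 kcal/mol in the ethyl member's: a difference of 0.6 kcal/mol, too close to call.

At ωB97M-V/def2-TZVP, -35.9 kcal/mol is computed as the reaction energy of the cyclopropyl member, -34.6 kcal/mol as that of the ethyl member, so that the cyclopropyl member lies 1.3 kcal/mol lower.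

Run the ethyl member's reaction forwards and the cyclopropyl member's backwards, on paper: the energy of that exchange is the ethyl member's reaction energy less the cyclopropyl member's.

The step from M06-2X/def2-TZVP to ωB97M-V/def2-TZVP changes the reaction energy of the cyclopropyl member by -1.6 kcal/mol and that of the ethyl member by -0.9 kcal/mol; the difference between the two changes by 0.7 kcal/mol, from +0.6 kcal/mol to +1.3 kcal/mol.

In this class, where 278 pairs of 342 reactions are counted, by size, reaction energies shift by 1.5 kcal/mol in the median and differences change by 0.4 kcal/mol; eight in ten differences change by no more than 0.6 kcal/mol; a lower member is named at M06-2X/def2-TZVP in 182 pairs; at ωB97M-V/def2-TZVP that member stays lower in 168, gives way in none, and the call is too close in 14; this pair is one of the pairs counted for the class.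

If a pair is a new one of this class, the difference at M06-2X/def2-TZVP is kept as the estimate at ωB97M-V/def2-TZVP, with 0.6 kcal/mol either way covering eight cases out of ten; the lower member stays the lower in 168 of 182 pairs that can be ranked; a difference changes by 0.4 kcal/mol in the median, a reaction energy on its own shifts by 1.5 kcal/mol: at least twice as much; whether either level is right in itself, these counts do not say.

This pair: a change of 0.7 kcal/mol in the difference, outside the 0.6 kcal/mol that covers eight pairs in ten; at M06-2X/def2-TZVP no lower member can be named, while at ωB97M-V/def2-TZVP the cyclopropyl member lies lower.

How often such an estimate holds was counted on some computed cases of the class; for further cases it may hold less often.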